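`C/[C:7](=[N:5]\O)[C@@H:2](C)[C:6](N)=O`

Two bonds have to be dealt with before anything else is asked: C6-N5 forms and C2-C6 breaks. In the reactant `C/[C:7](=[N:5]\O)[C@@H:2](C)[C:6](N)=O` the amide carbon C6 hangs on C2, and C2 is joined to C7, which is doubly bonded to the oxime nitrogen N5. In the product `C/[C:7]([N:5](O)[C:6](N)=O)=[CH:2]/C` the same amide carbon is attached to N5. The drawn structures show the rest: C2-C7 rises to a double bond, and C7-N5 drops to a single bond. The carbamoyl group thus moves from carbon to nitrogen across the C2, C7, N5 chain, and at the saddle point the reacting atoms C6, C2, C7 and N5 form a ring of four atoms.

What has to be known before a number can be trusted? To begin with, where the structures come from. The saddle point and the minima on both sides of it were optimised at B3LYP-D3(BJ)/def2-SVP in the gas phase; every other level named below is a single point on those geometries. Then the convention must be fixed: unless something else is named, an energy here is an electronic energy at B3LYP-D3(BJ)/def2-SVP in the gas phase, and a barrier is counted from the minimum at the reactant end of the path.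

The open questions follow. How high is the barrier for this migration? And how does that height depend on the level that evaluates it?

The sceptic asks about the shifts ahead of the heights, taking the levels by name. What happens when only the dispersion term is left out and the basis set is kept? Here in electronic energy in the gas phase, the change from B3LYP-D3(BJ)/def2-SVP to B3LYP/def2-SVP//B3LYP-D3(BJ)/def2-SVP moves the barrier, counted from the minimum at the reactant end of the path, by 0.3 kcal/mol, which counts as about the same. What does the next level do, with its other basis set? The single points show that in electronic energy in the gas phase, the change from B3LYP-D3(BJ)/def2-SVP to M06-2X/def2-TZVP//B3LYP-D3(BJ)/def2-SVP raises the barrier, counted from the minimum at the reactant end of the path, by 2.8 kcal/mol. And the remaining level? For it, in electronic energy in the gas phase, the change from B3LYP-D3(BJ)/def2-SVP to ωB97M-V/def2-TZVP//B3LYP-D3(BJ)/def2-SVP raises the barrier, counted from the minimum at the reactant end of the path, by 2.8 kcal/mol.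

Only now the heights themselves, in the same sequence of levels. The starting value is a barrier in electronic energy above the minimum at the reactant end of the path at B3LYP-D3(BJ)/def2-SVP in the gas phase that comes to 67.2 kcal/mol. The single point that keeps the basis set yields a barrier in electronic energy above the minimum at the reactant end of the path at B3LYP/def2-SVP//B3LYP-D3(BJ)/def2-SVP in the gas phase that comes to 67.4 kcal/mol. Next stands a barrier in electronic energy above the minimum at the reactant end of the path at M06-2X/def2-TZVP//B3LYP-D3(BJ)/def2-SVP in the gas phase that comes to 69.9 kcal/mol. The closing entry of the series is a barrier in electronic energy above the minimum at the reactant end of the path at ωB97M-V/def2-TZVP//B3LYP-D3(BJ)/def2-SVP in the gas phase that comes to 70.0 kcal/mol.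

One question remains: where does the product minimum lie relative to the reactant minimum? The optimised structures give a reaction energy in electronic energy between the minima at the two ends of the path at B3LYP-D3(BJ)/def2-SVP in the gas phase that comes to 8.3 kcal/mol. Leaving out the dispersion term yields a reaction energy in electronic energy between the minima at the two ends of the path at B3LYP/def2-SVP//B3LYP-D3(BJ)/def2-SVP in the gas phase that comes to 8.2 kcal/mol. The third level returns a reaction energy in electronic energy between the minima at the two ends of the path at M06-2X/def2-TZVP//B3LYP-D3(BJ)/def2-SVP in the gas phase that comes to 8.4 kcal/mol. The fourth level has a reaction energy in electronic energy between the minima at the two ends of the path at ωB97M-V/def2-TZVP//B3LYP-D3(BJ)/def2-SVP in the gas phase that comes to 10.4 kcal/mol.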